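In `C[C@@H]1[C@@H](C(=O)N(C)C)[C@H:4]2[N:5]=[N:7][C@@H:6]1[CH:8]=[N:9]2>>C[C@@H]1[C@@H](C(=O)N(C)C)[CH:4]=[N:9][CH:8]=[CH:6]1.[N:7]#[N:5]`, the ring carbon next to C4 bears the dimethylamide group and the ring carbon next to C6 bears the methyl group. The step drawn here, read from left to right, is a retro-Diels-Alder loss of dinitrogen from the bicyclic adduct of an azine and an alkene. The reactant `C[C@@H]1[C@@H](C(=O)N(C)C)[C@@H:4]2[N:9]=[CH:8][C@H:6]1[N:7]=[N:5]2` has C4 and C6 as its bridgeheads, each carrying one hydrogen. Three bridges of two atoms join them. In one, N5 stands on C4 and N7 on C6, with a double bond between the two nitrogens. In the second, N9 stands on C4 and C8 on C6, with a double bond between N9 and C8. The third consists of the two saturated carbons that carry the substituents. Two bonds break, C6-N7 and N5-C4, and the nitrogen bridge leaves as dinitrogen `[N:7]#[N:5]`, in which N7-N5 rises to a triple bond. The product `C[C@H]1[CH:6]=[CH:8][N:9]=[CH:4][C@@H]1C(=O)N(C)C` has a single six-membered ring with N9 as its ring nitrogen: C4-N9 and C6-C8 each rise to a double bond, and N9-C8 drops to a single bond. On geometries from B3LYP-D3(BJ)/def2-SVP throughout: electronic energies in the gas phase, with barriers from the reactant at its lowest located minimum. At B3LYP-D3(BJ)/def2-SVP this step's barrier is 7.6 kcal/mol, at ωB97M-V/def2-TZVP 11.0 kcal/mol: a move by +3.4 kcal/mol. In its class, 376 steps computed alike, the same change comes to +3.3 kcal/mol in the median and to between +2.8 kcal/mol and +3.8 kcal/mol in eight of ten: this step lies inside that span. For a next step computed alike expect the barrier at ωB97M-V/def2-TZVP within 0.5 kcal/mol of its barrier at B3LYP-D3(BJ)/def2-SVP plus the class's median: in the class itself that held for eight of ten or more of the steps. Left as it stands, this step's 7.6 kcal/mol at B3LYP-D3(BJ)/def2-SVP lies 3.4 kcal/mol from its barrier at ωB97M-V/def2-TZVP; the class's median added gives a sum of 10.9 kcal/mol, 0.1 kcal/mol away: within the allowance. This step belongs to the 376 steps counted.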